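What sits on the reacting atoms before any bond changes? The reaction as drawn is `c1ccc([C:2]#[N+:8][S-:9])cc1.C/[CH:1]=[CH:5]\OC(F)(F)F>>C[C@@H:1]1[C:2](c2ccccc2)=[N:8][S:9][C@@H:5]1OC(F)(F)F`. On the left, C2 carries a phenyl ring and is joined to N8, and N8 is joined to S9; the drawing puts a formal positive charge on N8 and a formal negative charge on S9. On the right, C1 carries a methyl group, while C5 carries an oxygen atom that bears the trifluoromethyl group. C1-C5 is drawn as a double bond.

What must change? C2-C1 forms and S9-C5 forms, so a ring of five atoms closes: C1, C2, N8, S9 and C5. C1-C5 drops to a single bond. C2-N8 is drawn triple on the left and double on the right. As drawn, from left to right, this step is a 1,3-dipolar cycloaddition of a nitrile sulfide to an alkene.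

The drawing gives no height for this step. Which structures does a height rest on? The saddle point and the minima on both sides were optimised at B3LYP-D3(BJ)/def2-SVP, and each other level here is a single point on those structures. Two questions stay open. How high is the barrier at each level? And how far does each number stand from the one at the level of the optimisation?

Unless something else is named, barriers are counted from the separated molecules and given in electronic energy, in the gas phase, at B3LYP-D3(BJ)/def2-SVP. The optimised structures have an 8.1 kcal/mol barrier above the separated molecules, in electronic energy at B3LYP-D3(BJ)/def2-SVP in the gas phase. Is that number one to take alone? A first single point brings an 18.0 kcal/mol barrier above the separated molecules, in electronic energy at B3LYP/def2-SVP//B3LYP-D3(BJ)/def2-SVP in the gas phase. A second single point brings a 10.1 kcal/mol barrier above the separated molecules, in electronic energy at PBE0-D3(BJ)/def2-TZVP//B3LYP-D3(BJ)/def2-SVP in the gas phase.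

What lies at the far end of the step, where the ring is closed? The optimised structures give a reaction energy that comes to -40.1 kcal/mol between the separate, relaxed molecules of the two sides, in electronic energy at B3LYP-D3(BJ)/def2-SVP in the gas phase. The first single point brings a reaction energy that comes to -29.9 kcal/mol between the separate, relaxed molecules of the two sides, in electronic energy at B3LYP/def2-SVP//B3LYP-D3(BJ)/def2-SVP in the gas phase. The second brings a reaction energy that comes to -47.3 kcal/mol between the separate, relaxed molecules of the two sides, in electronic energy at PBE0-D3(BJ)/def2-TZVP//B3LYP-D3(BJ)/def2-SVP in the gas phase.

Now the barriers once more, each set against the level of the optimisation: what separates them, and in which direction? Going from B3LYP-D3(BJ)/def2-SVP to B3LYP/def2-SVP//B3LYP-D3(BJ)/def2-SVP, in electronic energy in the gas phase, raises the barrier, counted from the separated molecules, by 9.9 kcal/mol. For the second single point, going from B3LYP-D3(BJ)/def2-SVP to PBE0-D3(BJ)/def2-TZVP//B3LYP-D3(BJ)/def2-SVP, in electronic energy in the gas phase, raises the barrier, counted from the separated molecules, by 2.0 kcal/mol.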